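The forecaster's first thought on seeing this step went to the two saturated carbons of the ring: `C[C:4]1=[C:2](c2ccc(F)cc2)[CH2:9][CH:8]=[CH:3][CH2:7]1>>C[c:4]1[c:2](-c2ccc(F)cc2)[cH:9][cH:8][cH:3][cH:7]1.[H][H]`. The step drawn here, read from left to right, is a loss of dihydrogen from a cyclohexa-1,4-diene to an arene. You can read the essentials off the drawing yourself: H9 sits on C9, H7 sits on C7, a methyl group sits on C4, and a fluorinated aryl ring sits on C2.

What would someone make of that with only the structures to go on? The forecaster reasoned that the two hydrogens would pivot toward each other in one synchronous motion. It reasoned that the effects of the two substituents would largely cancel. It judged the fluorine too remote to matter. How much energy should the step cost, then? The forecaster expected a barrier close to that of the bare parent ring. It reasoned that two carbon-hydrogen bonds would have to be substantially broken, mistaking them for strong ones when they are doubly allylic and weak for their kind, and it reasoned that the compensation from the new arene would arrive only late.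

And what should the saddle point look like? The forecaster pictured a hydrogen-hydrogen distance already close to a real bond. It expected both carbon-hydrogen distances to be clearly stretched. The forecaster reasoned that bond making and bond breaking would balance, and it concluded that the saddle point would be central.

Now turn to the calculation, and begin with the energies. The level is ωB97M-V/def2-TZVP//B3LYP-D3(BJ)/def2-SVP in the gas phase and the energies are given in electronic energy, unless something else is named; a barrier is counted from the reactant at its lowest located minimum. For the two sides of the step, you get a reaction energy in electronic energy between the separate, relaxed molecules of the two sides at ωB97M-V/def2-TZVP//B3LYP-D3(BJ)/def2-SVP in the gas phase that comes to 1.6 kcal/mol. How high is the climb between them? The barrier in electronic energy above the reactant at its lowest located minimum in the gas phase, always with the saddle point and the minima on both sides as optimised at B3LYP-D3(BJ)/def2-SVP, comes to 45.3 kcal/mol at B3LYP-D3(BJ)/def2-SVP, 47.8 kcal/mol at B3LYP-D3(BJ)/6-31G(d), 49.9 kcal/mol at M06-2X/6-311+G(d,p), 50.8 kcal/mol at ωB97X-D/def2-TZVP and 49.3 kcal/mol at ωB97M-V/def2-TZVP. The blind forecast of 44.0 kcal/mol for the barrier in electronic energy above the reactant at its lowest located minimum at ωB97M-V/def2-TZVP//B3LYP-D3(BJ)/def2-SVP in the gas phase was 5.3 kcal/mol too low.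

Next, look at the saddle point itself, which carries a single imaginary frequency of 1437i cm-1. Of the stretching of the three forming and breaking bonds in the imaginary mode, H9-H7 makes up 47%. Start with the new bond. The departing pair ends with H9-H7 measuring 0.76 Å at the product end of the path, and the optimised saddle has H9-H7 measuring 1.03 Å at the transition state. The forecast of 1.00 Å for H9-H7 was 0.03 Å too short, which counts as a hit.

What about the bonds being broken? At C9 you start with H9-C9 measuring 1.11 Å at the reactant end of the path, and the saddle has H9-C9 measuring 1.50 Å at the transition state. The forecast of 1.50 Å for H9-C9 was exactly right, which counts as a hit. Move over to the other saturated carbon, where the path starts with C7-H7 measuring 1.11 Å at the reactant end of the path and the saddle has C7-H7 measuring 1.50 Å at the transition state. H9-C9 at the transition state, 1.50 Å, and C7-H7, 1.50 Å, are about the same.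

Distances give you one view of the saddle, and the electrons give you another. The charges are IAO charges and the bond orders are of Wiberg's kind, in the IAO basis, at B3LYP-D3(BJ)/def2-SVP. For the three bonds to hydrogen, the calculation has a bond order of 0.43 for H9-H7 at the transition state, a bond order of 0.46 for H9-C9 and a bond order of 0.46 for C7-H7. What is happening in the ring meanwhile? The two double bonds of the drawing show a bond order of 1.60 for C2-C4 and a bond order of 1.69 for C3-C8. At C9 you find a bond order of 1.15 for C9-C2 and a bond order of 1.20 for C9-C8. At C7 you find a bond order of 1.17 for C4-C7 and a bond order of 1.20 for C7-C3.

And the charges? Compare each atom at the two points of the path. H9 carries 0.13 e on H9 at the reactant end of the path and 0.03 e on H9 at the transition state. Its carbon, C9, carries -0.24 e on C9 at the reactant end of the path and -0.15 e on C9 at the transition state. On the other side, H7 carries 0.13 e on H7 at the reactant end of the path and 0.03 e on H7 at the transition state, and C7 carries -0.24 e on C7 at the reactant end of the path and -0.16 e on C7 at the transition state.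

Last question: how far along is the saddle point? The path runs in one stage, and along the path C7-H7 and H9-C9 change together. C7-H7 and H9-C9 are about equally far along at the transition state. Take the bonds one at a time. For the new bond, H9-H7 has made 43% of its change in bond order at the transition state. For the two bonds being broken, H9-C9 has made 50% of its change in bond order, and C7-H7 has made 51% of its change in bond order. On average the three forming and breaking bonds stand at 48% of their change in bond order, and the calculation adds a synchronicity of 0.95 at the transition state. The blind forecast that the transition state would be central holds: the transition state is central.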